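Let us start with the bonds in `O=[N+]([O-])/[CH:3]=[CH:8]/[CH:2]=[CH2:9].O=C(C(F)(F)F)[C:1]1=[CH:5]CCC1>>O=C(C(F)(F)F)[C@@:1]12CCC[C@@H:5]1[C@@H:3]([N+](=O)[O-])[CH:8]=[CH:2][CH2:9]2`: C9-C1 forms and C3-C5 forms, and these are the two new bonds we have to make. Alongside them, C1-C5 drops to a single bond, C9-C2 drops to a single bond, C8-C3 drops to a single bond, and C2-C8 rises to a double bond.

Now let us see what each atom carries. C3 bears the nitro group, and C9 is the methylene end of the same four-carbon chain. C1 and C5 belong to a five-membered ring, and C1 bears a carbonyl group capped by a trifluoromethyl group. Once both new bonds are closed, the atoms C1, C5, C3, C8, C2 and C9 make up a new six-membered ring, which shares C1 and C5 with the old ring. At the saddle point the reacting atoms form a ring of six atoms, and the carbonyl group on C1 is s-cis, its oxygen on the same side of its bond to C1 as the double bond C1-C5. The step drawn here, read from left to right, is a Diels-Alder reaction. The group on the reacting carbon of the ring sits under the diene's two inner atoms, and the ring that holds the reacting double bond points away from them.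

We have the saddle point and the minima on both sides from an optimisation at B3LYP-D3(BJ)/def2-SVP, in gas phase. Every other level we use is a single point on those geometries. How high is the barrier at each level? How far does each number stand from the one at the geometry's own level? And what does each level make of the reaction energy?

Unless something else is named, barriers are counted from the separated molecules and given in electronic energy, in the gas phase, at B3LYP-D3(BJ)/def2-SVP. We begin with the level that made the structures, which has a 7.7 kcal/mol barrier at B3LYP-D3(BJ)/def2-SVP in the gas phase, in electronic energy, above the separated molecules. The first single point brings a 22.4 kcal/mol barrier at B3LYP/6-31G(d)//B3LYP-D3(BJ)/def2-SVP in the gas phase, in electronic energy, above the separated molecules. Keeping that basis set, we write down a 10.6 kcal/mol barrier at M06-2X/6-31G(d)//B3LYP-D3(BJ)/def2-SVP in the gas phase, in electronic energy, above the separated molecules. The next entry on our board is a 12.0 kcal/mol barrier at PBE0-D3(BJ)/def2-TZVP//B3LYP-D3(BJ)/def2-SVP in the gas phase, in electronic energy, above the separated molecules. The last single point supplies a 14.8 kcal/mol barrier at ωB97X-D/6-311+G(d,p)//B3LYP-D3(BJ)/def2-SVP in the gas phase, in electronic energy, above the separated molecules.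

Now we turn to the two ends of the step. The geometry's own level has a -39.2 kcal/mol reaction energy at B3LYP-D3(BJ)/def2-SVP in the gas phase, in electronic energy, between the separate, relaxed molecules of the two sides. Beside it we put a -24.0 kcal/mol reaction energy at B3LYP/6-31G(d)//B3LYP-D3(BJ)/def2-SVP in the gas phase, in electronic energy, between the separate, relaxed molecules of the two sides. The next line carries a -45.4 kcal/mol reaction energy at M06-2X/6-31G(d)//B3LYP-D3(BJ)/def2-SVP in the gas phase, in electronic energy, between the separate, relaxed molecules of the two sides. Then we write a -39.2 kcal/mol reaction energy at PBE0-D3(BJ)/def2-TZVP//B3LYP-D3(BJ)/def2-SVP in the gas phase, in electronic energy, between the separate, relaxed molecules of the two sides. The column closes with a -41.2 kcal/mol reaction energy at ωB97X-D/6-311+G(d,p)//B3LYP-D3(BJ)/def2-SVP in the gas phase, in electronic energy, between the separate, relaxed molecules of the two sides.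

Let us return to the barrier and set each single point against the geometry's own level, in the same order. From B3LYP-D3(BJ)/def2-SVP to B3LYP/6-31G(d)//B3LYP-D3(BJ)/def2-SVP the barrier, counted from the separated molecules, rises by 14.7 kcal/mol; both barriers are in electronic energy in the gas phase. Next, from B3LYP-D3(BJ)/def2-SVP to M06-2X/6-31G(d)//B3LYP-D3(BJ)/def2-SVP the barrier, counted from the separated molecules, rises by 2.9 kcal/mol; both barriers are in electronic energy in the gas phase. Then, from B3LYP-D3(BJ)/def2-SVP to PBE0-D3(BJ)/def2-TZVP//B3LYP-D3(BJ)/def2-SVP the barrier, counted from the separated molecules, rises by 4.3 kcal/mol; both barriers are in electronic energy in the gas phase. Finally, from B3LYP-D3(BJ)/def2-SVP to ωB97X-D/6-311+G(d,p)//B3LYP-D3(BJ)/def2-SVP the barrier, counted from the separated molecules, rises by 7.1 kcal/mol; both barriers are in electronic energy in the gas phase.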